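Let us put the step on the board and read it slowly: `CC[C:1](=O)[O:2]/[CH:7]=[N:6]/C1CCCC1>>CC[C:1](=O)[N:6](C1CCCC1)[CH:7]=[O:2]`.

The forecaster pictured C1 passing from O2 to N6 inside one molecule. As drawn, from left to right, this step is a Mumm rearrangement.

Look at the drawing with us. On the left, C1 carries the ethyl group and its carbonyl oxygen, and N6 carries the cyclopentyl ring. On the right, N6 holds C1, C7 and that ring, and C7 keeps its hydrogen. N6-C1 forms and O2-C1 breaks. C7-O2 rises to a double bond and C7-N6 drops to a single bond.

The forecaster reasoned that the lone pair on N6 would attack C1 across a cycle of C1, O2, C7 and N6. It expected the product to lie clearly below the reactant. It reasoned that this pull should draw the saddle point toward the reactant side. The forecaster argued that C1 would have to stay partly bonded to O2 and N6 at once. It concluded that the saddle point should be central. The forecaster guessed a figure for the barrier of such a cyclic shift. It guessed a length for each of the two bonds at the saddle point. It expected N6-C1 to be a little longer than O2-C1.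

Now we turn to the optimised structures, beginning with the bond that breaks. The calculation starts from O2-C1 at 1.40 Å at the reactant end of the path. The saddle point has O2-C1 at 1.80 Å at the transition state. The forecast of 1.85 Å for O2-C1 came out 0.05 Å too long, which counts as a hit.

On the forming side, the same structure shows N6-C1 at 1.92 Å. The forecast of 1.95 Å for N6-C1 came out 0.03 Å too long, which counts as a hit. Trace the path to its end and we reach N6-C1 at 1.42 Å at the product end of the path.

Next we look at the electrons. Bond orders are Wiberg bond orders in the IAO basis and charges are IAO charges, at B3LYP-D3(BJ)/def2-SVP. At the saddle point we can write N6-C1 with a bond order of 0.42 at the transition state and O2-C1 with a bond order of 0.45. The other two edges of the cycle carry C7-O2 with a bond order of 1.33 and C7-N6 with a bond order of 1.59.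

Let us set each charge beside its starting value. For the oxygen we write -0.32 e on O2 at the reactant end of the path and -0.43 e on O2 at the transition state. For the nitrogen we have -0.33 e on N6 at the reactant end of the path and -0.30 e on N6 at the transition state. For the carbon we have 0.53 e on C1 at the reactant end of the path and 0.50 e on C1 at the transition state.

How far have the bonds come at the saddle point? N6-C1 stands at 38% of its change in bond order, and O2-C1 stands at 53% of its change in bond order. On average the two forming and breaking bonds stand at 46% of their change in bond order, and the structure has a synchronicity of 0.84 at the transition state. The blind forecast that the transition state would be central holds: the transition state is central.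

That leaves the energy, and we need a convention for it. Unless something else is named, an energy here is an electronic energy at ωB97X-D/def2-TZVP on geometries from B3LYP-D3(BJ)/def2-SVP in the gas phase and a barrier is counted from the reactant at its lowest located minimum. The step as a whole comes with a reaction energy of -13.8 kcal/mol at ωB97X-D/def2-TZVP//B3LYP-D3(BJ)/def2-SVP in the gas phase, in electronic energy, between the reactant and the product, each at its lowest located minimum.

Does a continuum medium touch the climb? Going from the gas phase to the SMD (solvation model based on density) continuum model of acetonitrile at B3LYP-D3(BJ)/def2-SVP, in electronic energy, moves the barrier, counted from the reactant at its lowest located minimum, by 0.7 kcal/mol: the two values count as about the same.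

Now the climb itself, across several methods. One set of structures, the saddle point and the minima on both sides as optimised at B3LYP-D3(BJ)/def2-SVP, gives a barrier in electronic energy above the reactant at its lowest located minimum in the gas phase of 22.1 kcal/mol at B3LYP-D3(BJ)/def2-SVP, 26.2 kcal/mol at M06-2X/6-311+G(d,p), 27.4 kcal/mol at M06-2X/def2-TZVP, 24.4 kcal/mol at ωB97M-V/def2-TZVP and 24.0 kcal/mol at ωB97X-D/def2-TZVP. The blind forecast of 30.0 kcal/mol for the barrier in electronic energy above the reactant at its lowest located minimum at ωB97X-D/def2-TZVP//B3LYP-D3(BJ)/def2-SVP in the gas phase came out 6.0 kcal/mol too high.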